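`CC(C)O[C:10]1=[C:4](Cl)[C:6](=[O:8])[C:3](=[O:1])[N:2]1C`

Let us start at C3. In the five-membered ring it carries O1 and sits between N2, which bears a methyl group, and C6, which carries O8. Next to C6 stands C4 with its chlorine, and C10 links C4 to N2 and bears the isopropoxy group.

On the board we write the step as drawn: `CC(C)O[C:10]1=[C:4](Cl)[C:6](=[O:8])[C:3](=[O:1])[N:2]1C>>CC(C)O/[C:10]([C:4](Cl)=[C:6]=[O:8])=[N:2]\C.[C-:3]#[O+:1]`.

As drawn, from left to right, this step is a loss of carbon monoxide from a pyrrole-2,3-dione to an imidoylketene.

We read off the drawing that C3 leaves with O1. N2-C3 breaks and C3-C6 breaks in the same step. On the remaining chain, N2-C10 rises to a double bond, C6-C4 rises to a double bond, and C4-C10 drops to a single bond.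

Let us hear a forecaster who saw only the structures. The forecaster reasoned that relief of the repulsion between the two adjacent carbonyl groups would push the step forward. It expected help from the formation of a very stable diatomic fragment. The forecaster argued that two strong single bonds would be given up for the triple bond of carbon monoxide and two new pi bonds. It concluded that the products should lie above the reactant in electronic energy. The forecaster reasoned that both ring bonds breaking in one synchronous motion would make the climb costly.

So how high is the climb? The level is ωB97M-V/def2-TZVP//B3LYP-D3(BJ)/def2-SVP in the gas phase and the energies are given in electronic energy, unless something else is named; a barrier is counted from the reactant at its lowest located minimum.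

The calculation gives a barrier of 47.1 kcal/mol in electronic energy above the reactant at its lowest located minimum at ωB97M-V/def2-TZVP//B3LYP-D3(BJ)/def2-SVP in the gas phase.

The blind forecast of 35.0 kcal/mol for the barrier in electronic energy above the reactant at its lowest located minimum at ωB97M-V/def2-TZVP//B3LYP-D3(BJ)/def2-SVP in the gas phase was 12.1 kcal/mol too low.

Now we walk through the kinds of energy at this one saddle point. Next comes a barrier of 43.6 kcal/mol in electronic energy with zero-point energy above the reactant at its lowest located minimum at ωB97M-V/def2-TZVP//B3LYP-D3(BJ)/def2-SVP in the gas phase. For the enthalpy we write a barrier of 44.4 kcal/mol in enthalpy above the reactant at its lowest located minimum at ωB97M-V/def2-TZVP//B3LYP-D3(BJ)/def2-SVP in the gas phase.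

The free energy of activation is the free-energy gap between the reactant and the saddle point, the quantity that enters the rate constant.

With harmonic vibrations we have a barrier of 42.2 kcal/mol in free energy (harmonic, 1 atm) above the reactant at its lowest located minimum at ωB97M-V/def2-TZVP//B3LYP-D3(BJ)/def2-SVP in the gas phase. Treating the low modes differently gives us a barrier of 42.8 kcal/mol in free energy (low modes after Grimme, 1 atm) above the reactant at its lowest located minimum at ωB97M-V/def2-TZVP//B3LYP-D3(BJ)/def2-SVP in the gas phase. The change of standard state then brings us to a barrier of 42.8 kcal/mol in free energy (low modes after Grimme, 1 M) above the reactant at its lowest located minimum at ωB97M-V/def2-TZVP//B3LYP-D3(BJ)/def2-SVP in the gas phase.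

Where does the step lead? We note a reaction energy of 42.3 kcal/mol in electronic energy between the minima at the two ends of the path at B3LYP-D3(BJ)/def2-SVP in the gas phase. We also have a reaction energy of 33.7 kcal/mol in electronic energy between the minima at the two ends of the path at ωB97M-V/def2-TZVP//B3LYP-D3(BJ)/def2-SVP in the gas phase. We finish with a reaction energy of 36.0 kcal/mol in electronic energy between the separate, relaxed molecules of the two sides at ωB97M-V/def2-TZVP//B3LYP-D3(BJ)/def2-SVP in the gas phase.

The blind forecast of 10.0 kcal/mol for the reaction energy in electronic energy between the separate, relaxed molecules of the two sides at ωB97M-V/def2-TZVP//B3LYP-D3(BJ)/def2-SVP in the gas phase was 26.0 kcal/mol too low.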